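Two new bonds have to be made in `COC(=O)[c:6]1c(=O)o[cH:3][cH:8][cH:7]1.c1cc([CH:9]=[CH2:2])cs1>>COC(=O)[C@:6]12C(=O)O[C@H:3]([CH:8]=[CH:7]1)[C@@H:9](c1ccsc1)[CH2:2]2`: C6-C2 and C3-C9. Nothing is drawn as breaking outright. C6 carries the ester group and stands next to the ring carbonyl, and C3 is the ring carbon bonded to the ring oxygen. C2 is the methylene end of the vinyl group, and C9 is the carbon bearing the thiophene ring. C7-C8 rises to a double bond. C6-C7 drops to a single bond. C8-C3 drops to a single bond. C2-C9 drops to a single bond.

The step drawn here, read from left to right, is a Diels-Alder reaction of a 2-pyrone with an alkene.

For anyone planning this reaction, the plain questions are these. How high is the barrier? Which kind of energy is being quoted, and from what starting point is it counted? One saddle point can carry several correct numbers, and they are worth keeping apart.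

Energies are given in electronic energy at ωB97M-V/def2-TZVP//B3LYP-D3(BJ)/def2-SVP in the gas phase, unless something else is named, and a barrier is counted from the separated molecules. The starting figure for this saddle point is an 18.8 kcal/mol barrier in electronic energy above the separated molecules at ωB97M-V/def2-TZVP//B3LYP-D3(BJ)/def2-SVP in the gas phase.

Zero-point vibration is the next thing to bring in, and with it the calculation shows a 20.2 kcal/mol barrier in electronic energy with zero-point energy above the separated molecules at ωB97M-V/def2-TZVP//B3LYP-D3(BJ)/def2-SVP in the gas phase. The enthalpy of activation is the difference in enthalpy between the transition state and the starting molecules. For this step the saddle point carries a 19.5 kcal/mol barrier in enthalpy above the separated molecules at ωB97M-V/def2-TZVP//B3LYP-D3(BJ)/def2-SVP in the gas phase. Next in line is free energy, where the calculation arrives at a 34.2 kcal/mol barrier in free energy (harmonic, 1 atm) above the separated molecules at ωB97M-V/def2-TZVP//B3LYP-D3(BJ)/def2-SVP in the gas phase. Handling the low vibrational modes differently brings a 34.9 kcal/mol barrier in free energy (low modes after Grimme, 1 atm) above the separated molecules at ωB97M-V/def2-TZVP//B3LYP-D3(BJ)/def2-SVP in the gas phase.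

The standard state is the last switch on this list. With the harmonic treatment the saddle point stands at a 32.3 kcal/mol barrier in free energy (harmonic, 1 M) above the separated molecules at ωB97M-V/def2-TZVP//B3LYP-D3(BJ)/def2-SVP in the gas phase. With the Grimme treatment the figure is a 33.1 kcal/mol barrier in free energy (low modes after Grimme, 1 M) above the separated molecules at ωB97M-V/def2-TZVP//B3LYP-D3(BJ)/def2-SVP in the gas phase.

All of these start from the two molecules apart. What happens to the count if it starts from the complex they form? The same saddle point then carries a 26.9 kcal/mol barrier in electronic energy above the complex of the two partners at ωB97M-V/def2-TZVP//B3LYP-D3(BJ)/def2-SVP in the gas phase. The free-energy figure to set beside it is a 28.9 kcal/mol barrier in free energy (low modes after Grimme, 1 M) above the complex of the two partners at ωB97M-V/def2-TZVP//B3LYP-D3(BJ)/def2-SVP in the gas phase.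

How far apart do the two zeros lie at the level used for the geometries? Counted from the complex of the two partners the barrier in electronic energy at B3LYP-D3(BJ)/def2-SVP in the gas phase is 10.8 kcal/mol higher than counted from the separated molecules. The depth of the complex is no sharp number here: in a double-zeta basis close partners borrow each other's basis functions, and that lowers both the complex and the transition state by a few kcal/mol against the separated molecules.

Where does the step lead? The path closes with a reaction energy of -21.4 kcal/mol in electronic energy between the minima at the two ends of the path at ωB97M-V/def2-TZVP//B3LYP-D3(BJ)/def2-SVP in the gas phase. The step also shows a reaction energy of -12.0 kcal/mol in electronic energy between the minima at the two ends of the path at B3LYP-D3(BJ)/def2-SVP in the gas phase.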